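`[H]/N=[CH:3]\[NH:9][C:7](C)=[C:6]=O`

The ring of reacting atoms at the saddle point has four members, C3, N9, C6 and C7, in this step: `[H]/N=[CH:3]\[NH:9][C:7](C)=[C:6]=O>>[H]/N=[CH:3]\[C@:7]1(C)[C:6](=O)[NH:9]1`. What changes in this step is this: a carbon-carbon bond forms, a carbon-nitrogen bond forms, a carbon-nitrogen bond breaks and a carbon-carbon double bond becomes a single bond; the class of this step holds steps that start from one molecule, taken from two public data sets and computed anew, that share one pattern of such changes with it. For the class it counts which bonds change and which of them share an atom, nothing else in the molecule; no member has more than 10 non-hydrogen atoms. Reactant to start with: an open chain, a ketene linked through a nitrogen to an imine carbon. C6 is the central ketene carbon, doubly bonded to C7 on one side and to its oxygen on the other. C7 is the substituted ketene end, carrying a methyl group and N9. N9 carries one hydrogen and links C7 to C3. C3 is the imine carbon, with one hydrogen of its own and a double bond to a terminal imine nitrogen that also has a hydrogen. Now the changes, by label. N9-C3 breaks and C7-C3 forms. N9-C6 forms, and C7-C6 drops to a single bond. New in the product is a three-membered ring of C7, C6 and N9, an aziridinone. C6 is its carbonyl carbon, N9 is the ring nitrogen with one hydrogen, and C7 is a ring carbon bearing the methyl group and the imine carbon C3, a stereocentre as drawn. Measured from the minimum at the reactant end of the path, the two barriers share one level, B3LYP-D3(BJ)/def2-SVP in the gas phase, which also gave geometries and harmonic frequencies; in this class one molecule passes through the saddle point. Vibrations keep half a quantum each even at absolute zero: the zero-point energy; its change on the way to the saddle point goes into the barrier. This step's barrier: 79.1 kcal/mol in electronic energy, 76.4 kcal/mol with zero-point energy; the correction is -2.7 kcal/mol. Four in five of 180 counted steps of the class show a correction from -3.8 kcal/mol to -1.2 kcal/mol, median -2.0 kcal/mol; this step's correction lies inside that range. With only the electronic barrier of a further step in hand: take off 2.0 kcal/mol, keep 1.8 kcal/mol as margin; at least four of five counted steps lay inside. What the median correction gives here, 77.1 kcal/mol, misses the computed 76.4 kcal/mol by 0.7 kcal/mol: inside the margin.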